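`F[C:5]1=[C:7](Br)[O:10][C:9](=[O:1])[C:6]1=[O:8]`

The reactant is a five-membered ring with two carbonyl groups side by side. C9 carries the exocyclic oxygen O1 and sits between the ring oxygen O10 and C6. C6 carries O8 and is joined to C5, which bears the fluorine. C7 bears the bromine and is bonded to both C5 and O10. Written out, the step is `F[C:5]1=[C:7](Br)[O:10][C:9](=[O:1])[C:6]1=[O:8]>>[O+:1]#[C-:9].F[C:5]([C:7](Br)=[O:10])=[C:6]=[O:8]`. As drawn, from left to right, this step is a loss of carbon monoxide from a furan-2,3-dione to an alpha-oxoketene.

Reading the drawing, O10-C9 and C9-C6 break, so C9 leaves with O1 as carbon monoxide. O10-C7 rises to a double bond, C6-C5 rises to a double bond, C9-O1 rises to a triple bond, and C5-C7 drops to a single bond. C6 with O8 ends as the central carbon of the ketene, and C7 with O10 and the bromine ends as an acyl bromide.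

The forecaster pictured the carbonyls at C9 and C6 repelling each other. The forecaster thought that this repulsion and an electron-poor C7 primed the ring to give up carbon monoxide. The forecaster expected the fluorine on C5 to destabilise the ketene and to raise the barrier. The forecaster reasoned that carbon monoxide was very stable but that the lost ring and the lost carbon-carbon bond would outweigh that in electronic energy. The forecaster concluded that the step would be uphill.

For the numbers from here on, unless the sentence names something else, read every energy as electronic energy at ωB97M-V/def2-TZVP on geometries from B3LYP-D3(BJ)/def2-SVP in the gas phase and every barrier as measured from the reactant at its lowest located minimum. The climb to the saddle point comes out as a barrier of 22.2 kcal/mol in electronic energy above the reactant at its lowest located minimum at ωB97M-V/def2-TZVP//B3LYP-D3(BJ)/def2-SVP in the gas phase. The blind forecast of 31.0 kcal/mol for the barrier in electronic energy above the reactant at its lowest located minimum at ωB97M-V/def2-TZVP//B3LYP-D3(BJ)/def2-SVP in the gas phase proved 8.8 kcal/mol too high.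

Now the kinds of energy, one at a time. Zero-point energy is the vibrational energy that a molecule keeps even in its lowest vibrational state. With that term included, the calculation has a barrier of 19.4 kcal/mol in electronic energy with zero-point energy above the reactant at its lowest located minimum at ωB97M-V/def2-TZVP//B3LYP-D3(BJ)/def2-SVP in the gas phase. Enthalpy comes next, as a barrier of 20.2 kcal/mol in enthalpy above the reactant at its lowest located minimum at ωB97M-V/def2-TZVP//B3LYP-D3(BJ)/def2-SVP in the gas phase. The harmonic treatment of free energy brings a barrier of 18.1 kcal/mol in free energy (harmonic, 1 atm) above the reactant at its lowest located minimum at ωB97M-V/def2-TZVP//B3LYP-D3(BJ)/def2-SVP in the gas phase. Handling the low modes after Grimme brings a barrier of 18.6 kcal/mol in free energy (low modes after Grimme, 1 atm) above the reactant at its lowest located minimum at ωB97M-V/def2-TZVP//B3LYP-D3(BJ)/def2-SVP in the gas phase. Then the standard state: the harmonic entry becomes a barrier of 18.1 kcal/mol in free energy (harmonic, 1 M) above the reactant at its lowest located minimum at ωB97M-V/def2-TZVP//B3LYP-D3(BJ)/def2-SVP in the gas phase. The low-mode entry becomes a barrier of 18.6 kcal/mol in free energy (low modes after Grimme, 1 M) above the reactant at its lowest located minimum at ωB97M-V/def2-TZVP//B3LYP-D3(BJ)/def2-SVP in the gas phase.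

Next I keep the structures and vary the level of theory. Side by side, the barrier in electronic energy above the reactant at its lowest located minimum in the gas phase, always with the saddle point and the minima on both sides as optimised at B3LYP-D3(BJ)/def2-SVP, comes to 21.6 kcal/mol at B3LYP-D3(BJ)/def2-SVP, 19.9 kcal/mol at B3LYP-D3(BJ)/6-31G(d), 26.1 kcal/mol at PBE0-D3(BJ)/def2-TZVP, 27.4 kcal/mol at ωB97X-D/def2-SVP and 22.2 kcal/mol at ωB97M-V/def2-TZVP. Each one can also be read as a shift. With B3LYP-D3(BJ)/def2-SVP as the reference, B3LYP-D3(BJ)/6-31G(d)//B3LYP-D3(BJ)/def2-SVP gives a barrier, counted from the reactant at its lowest located minimum, that is 1.7 kcal/mol lower, in electronic energy in the gas phase. Likewise, with B3LYP-D3(BJ)/def2-SVP as the reference, PBE0-D3(BJ)/def2-TZVP//B3LYP-D3(BJ)/def2-SVP gives a barrier, counted from the reactant at its lowest located minimum, that is 4.5 kcal/mol higher, in electronic energy in the gas phase. And with B3LYP-D3(BJ)/def2-SVP as the reference, ωB97X-D/def2-SVP//B3LYP-D3(BJ)/def2-SVP gives a barrier, counted from the reactant at its lowest located minimum, that is 5.8 kcal/mol higher, in electronic energy in the gas phase.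

Last, where the step leads. The path ends with a reaction energy that comes to 8.8 kcal/mol in electronic energy between the minima at the two ends of the path at ωB97M-V/def2-TZVP//B3LYP-D3(BJ)/def2-SVP in the gas phase. The same path shows a reaction energy that comes to 13.0 kcal/mol in electronic energy between the minima at the two ends of the path at B3LYP-D3(BJ)/def2-SVP in the gas phase. The products reach a reaction energy that comes to 10.7 kcal/mol in electronic energy between the separate, relaxed molecules of the two sides at ωB97M-V/def2-TZVP//B3LYP-D3(BJ)/def2-SVP in the gas phase. The blind forecast of 12.0 kcal/mol for the reaction energy in electronic energy between the separate, relaxed molecules of the two sides at ωB97M-V/def2-TZVP//B3LYP-D3(BJ)/def2-SVP in the gas phase proved 1.3 kcal/mol too high, which counts as a hit.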